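I start with what all four paths share. The diene is `Br[c:3]1o[cH:7][cH:1][cH:5]1`, a five-membered ring with bromine on C3 and a plain hydrogen on C7. The alkene is `C/[CH:4]=[CH:9]/C#N`, with the methyl group on C4 and the cyano group on C9. In every path the two ends of the diene, C3 and C7, each take one end of the alkene. Two bonds form. C5-C1 rises to a double bond. C3-C5 and C1-C7 each drop to a single bond, and the C4-C9 bond of the alkene drops to a single bond too. The reacting atoms form a ring of six atoms at each saddle point. The oxygen ends up as a bridge between C3 and C7.

Now the fork. It has two switches. One is which end of the alkene meets C3. In the ortho paths the new bonds are C3-C9 and C7-C4, which puts the cyano carbon next to the bromine carbon. In the meta paths the new bonds are C3-C4 and C7-C9. The other switch is endo or exo. That makes four paths: endo ortho to `C[C@@H]1[C@H]2C=C[C@](Br)(O2)[C@H]1C#N`, endo meta to `C[C@H]1[C@H](C#N)[C@@H]2C=C[C@@]1(Br)O2`, exo meta to `C[C@@H]1[C@@H](C#N)[C@@H]2C=C[C@@]1(Br)O2`, exo ortho to `C[C@@H]1[C@@H](C#N)[C@]2(Br)C=C[C@H]1O2`.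

My questions are these. How long are the two new bonds at each saddle point? How far have they come? How high is each barrier?

I take endo ortho as my starting case. Its optimised saddle point has 2.28 Å for C3-C9 and 2.00 Å for C7-C4 at the transition state of the endo ortho path. A word on the measure I use for progress: bond orders are Wiberg bond orders in the IAO basis, at B3LYP-D3(BJ)/def2-SVP. By that measure, on average the two forming bonds stand at 45% of their change in bond order at the transition state of the endo ortho path.

Next, endo meta. Here I find 2.09 Å for C3-C4 and 2.19 Å for C7-C9 at the transition state of the endo meta path, and on average the two forming bonds stand at 45% of their change in bond order.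

Then exo meta. In the calculation, C3-C4 at the transition state of the exo meta path, 2.01 Å, is shorter than C7-C9, 2.25 Å. Also, on average the two forming bonds stand at 45% of their change in bond order at the transition state of the exo meta path.

Then exo ortho. The geometry shows 2.39 Å for C3-C9 and 1.94 Å for C7-C4 at the transition state of the exo ortho path. On progress, on average the two forming bonds stand at 44% of their change in bond order. For this pair of bonds there is a clear statement: C7-C4 is further along than C3-C9 at the transition state of the exo ortho path.

Where on the way from reactants to products do these saddle points lie? Across the fork, the transition state is central in all four paths.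

How evenly do the bonds change in each? The computed measure gives, in rising order of the synchronicity at the transition state: the exo ortho path, 0.71; the endo ortho path, 0.80, and the exo meta path, 0.85, about the same; the endo meta path, 0.91.

Now I need energies, and a convention for them: unless something else is named, an energy here is an electronic energy at ωB97M-V/def2-TZVP on geometries from B3LYP-D3(BJ)/def2-SVP in the gas phase, and a barrier is counted from the separated molecules.

Endo ortho has a barrier on the endo ortho path of 20.8 kcal/mol in electronic energy above the separated molecules at ωB97M-V/def2-TZVP//B3LYP-D3(BJ)/def2-SVP in the gas phase. Endo meta has a barrier on the endo meta path of 21.5 kcal/mol in electronic energy above the separated molecules at ωB97M-V/def2-TZVP//B3LYP-D3(BJ)/def2-SVP in the gas phase. Exo meta comes to a barrier on the exo meta path of 20.7 kcal/mol in electronic energy above the separated molecules at ωB97M-V/def2-TZVP//B3LYP-D3(BJ)/def2-SVP in the gas phase. Exo ortho shows a barrier on the exo ortho path of 22.5 kcal/mol in electronic energy above the separated molecules at ωB97M-V/def2-TZVP//B3LYP-D3(BJ)/def2-SVP in the gas phase. The four values span a range of 1.8 kcal/mol between the lowest and the highest value of the barrier in electronic energy above the separated molecules at ωB97M-V/def2-TZVP//B3LYP-D3(BJ)/def2-SVP in the gas phase in the series.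

I set the two exo paths side by side: from the exo meta path to the exo ortho path the barrier in electronic energy above the separated molecules at ωB97M-V/def2-TZVP//B3LYP-D3(BJ)/def2-SVP in the gas phase goes up by 1.8 kcal/mol, from 20.7 kcal/mol to 22.5 kcal/mol. For the two meta paths, the barrier in electronic energy above the separated molecules at ωB97M-V/def2-TZVP//B3LYP-D3(BJ)/def2-SVP in the gas phase of the endo meta path and that of the exo meta path lie 0.8 kcal/mol apart, which counts as about the same.

What about the product side? The calculation orders the products, in rising order of the reaction energy in electronic energy between the separate, relaxed molecules of the two sides at ωB97M-V/def2-TZVP//B3LYP-D3(BJ)/def2-SVP in the gas phase: the endo meta path, -15.5 kcal/mol, and the endo ortho path, -15.2 kcal/mol, and the exo meta path, -15.1 kcal/mol, about the same; the exo ortho path, -13.1 kcal/mol.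

One pair is left to compare. Here the barrier in electronic energy above the separated molecules at ωB97M-V/def2-TZVP//B3LYP-D3(BJ)/def2-SVP in the gas phase of the endo ortho path and that of the exo meta path lie 0.1 kcal/mol apart, which counts as about the same. My verdict line is the computed one: the exo meta path and the endo ortho path lie too close to name a winner.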